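Notes to self: one pair of starting structures, two paths, and the fork is not in the bonds. The whole step as drawn, with labels on the reacting atoms, is `CS(=O)(=O)n1[cH:4][cH:1][cH:7][cH:2]1.C1CC([CH:5]=[O:6])C1>>CS(=O)(=O)N1[C@H:4]2[CH:1]=[CH:7][C@@H:2]1[O:6][C@H:5]2C1CCC1`.

Read the atoms off before anything else. The diene is a five-membered ring: four carbons in the order C4, C1, C7, C2, closed by a nitrogen that carries the methanesulfonyl group. The nitrogen is bonded to both C4 and C2. The aldehyde carbon is C5, it carries the cyclobutyl group, and its oxygen is O6. Two bonds form: C4-C5 and C2-O6. One end of the diene takes the carbon of the aldehyde, and the other end takes the oxygen. C5-O6 drops to a single bond. C4-C1 and C7-C2 are single bonds in the drawn product, and C1-C7 gains double-bond character. The cyclobutyl ring and the sulfonyl group take part in none of this.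

Both paths change these very bonds. What differs is the name, with the cyclobutyl group as the reference group: one path is exo and the other is endo. The exo path ends at `CS(=O)(=O)N1[C@@H:2]2[CH:7]=[CH:1][C@H:4]1[C@H:5](C1CCC1)[O:6]2` and the endo path ends at `CS(=O)(=O)N1[C@@H:2]2[CH:7]=[CH:1][C@H:4]1[C@@H:5](C1CCC1)[O:6]2`. Compare the two strings and the drawn configuration differs at C5 alone. In each product, three links join C4 and C2: the nitrogen, the pair C1 and C7, and the pair C5 and O6.

Open questions, then. How high is each barrier, and what separates the two? Of the two new bonds, which has come further at each transition state? Do the two transition states differ in their progress or their charges? And how do the products compare in energy?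

Take the exo path now. At its transition state the reacting atoms form a ring of six atoms, and the endo path has a ring of that size too. One carbon-carbon bond and one carbon-oxygen bond are forming in that ring, and they need not have come equally far. To keep the terms straight, the bond orders are of Wiberg's kind, in the IAO basis and the charges are IAO charges, at B3LYP-D3(BJ)/def2-SVP. Which new bond has come further on this path? The calculation has it that C4-C5 is further along than C2-O6 at the exo transition state.

Now the same question on the other path, with the cyclobutyl group in its endo position at C5. Here, C4-C5 is further along than C2-O6 at the endo transition state.

On to the heights of the two transition states. Throughout these notes, energies are given in electronic energy at ωB97M-V/def2-TZVP//B3LYP-D3(BJ)/def2-SVP in the gas phase and a barrier is counted from the separated molecules, unless something else is named. Setting the two paths side by side, going from the endo path to the exo path raises the barrier in electronic energy above the separated molecules at ωB97M-V/def2-TZVP//B3LYP-D3(BJ)/def2-SVP in the gas phase by 3.2 kcal/mol, from 26.5 kcal/mol to 29.7 kcal/mol. For the verdict: the endo path is favoured over the exo path, of the paths computed.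

What sets the two transition states apart? Start with the progress of the bonds, the charges on the four atoms that take up new bonds, and the synchronicity. Laid next to each other, the two paths are about the same in the mean share of their change in bond order that the two forming bonds have made, the charge on C4, the charge on C2, the charge on C5, the charge on O6 and the synchronicity, all at the transition state.

Next, the far end of the step, the two products. The exo path has a reaction energy on the exo path of 7.4 kcal/mol in electronic energy between the separate, relaxed molecules of the two sides at ωB97M-V/def2-TZVP//B3LYP-D3(BJ)/def2-SVP in the gas phase. The endo path has a reaction energy on the endo path of 7.2 kcal/mol in electronic energy between the separate, relaxed molecules of the two sides at ωB97M-V/def2-TZVP//B3LYP-D3(BJ)/def2-SVP in the gas phase. Side by side, the reaction energy in electronic energy between the separate, relaxed molecules of the two sides at ωB97M-V/def2-TZVP//B3LYP-D3(BJ)/def2-SVP in the gas phase on the endo path, 7.2 kcal/mol, and that on the exo path, 7.4 kcal/mol, are about the same.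

Last, the pair of barriers once more, from the method behind the geometries: the barrier in electronic energy above the separated molecules at B3LYP-D3(BJ)/def2-SVP in the gas phase on the exo path, 26.7 kcal/mol, is higher than that on the endo path, 24.5 kcal/mol.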